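`C[CH2:9][CH2:1][CH:5]=O`

The ring to keep in view has four atoms at the saddle point, C9, H9, C5 and C1, and the step is `C[CH2:9][CH2:1][CH:5]=O>>C[CH:9]=[CH2:1].O=[CH2:5]`. In this step, as in every member of its class, a carbon-hydrogen bond forms, a carbon-carbon bond breaks, a carbon-hydrogen bond breaks and a carbon-carbon single bond becomes a double bond; the members are steps that start from one molecule, all from two public data sets and recomputed here. Of a structure only the changing bonds, and which of them have an atom in common, decide on membership; 10 non-hydrogen atoms is the largest member's size.

Note to self on the drawing. The reactant `C[CH2:9][CH2:1][CH:5]=O` is butanal, one open chain of four carbons. At one end stands the aldehyde carbon C5, bearing the oxygen through a double bond and its own hydrogen. C5 is joined to C1, a methylene carbon with two hydrogens. C1 is joined to C9, also a methylene carbon: it bears H9, one further hydrogen and the methyl group that ends the chain. Along the chain, H9 and C5 have C9 and C1 between them.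

Now the changes. The C9-H9 bond breaks, and the former H9 is bound to C5 through a new bond, C5-H9. C1-C5 breaks, which cuts the chain between the aldehyde carbon and its neighbour. C9-C1 rises to a double bond. One molecule gives two. New in propene, `[CH2:1]=[CH:9]C`, is the double bond C9-C1, with one hydrogen and the methyl group on C9 and two hydrogens on C1. New in formaldehyde, `[CH2:5]=O`, is the former H9 on C5, which now bears two hydrogens and the oxygen.

In this class one molecule passes through the saddle point; its barriers here are measured from the minimum at the reactant end of the path, at B3LYP-D3(BJ)/def2-SVP, on that level's own geometries and harmonic frequencies, the gas ideal at 1 atm, 298.15 K. The Gibbs free energy of activation is the electronic barrier plus the changes in zero-point energy and thermal enthalpy, plus the entropy term, which is minus the temperature times the change in entropy. This step has an electronic barrier of 74.8 kcal/mol; in free energy it stands at 72.7 kcal/mol: a correction of -2.1 kcal/mol. In the 270 steps counted for this class the median correction is -3.1 kcal/mol, four in five from -6.1 kcal/mol to -2.0 kcal/mol; this step's correction lies inside that range. With only the electronic barrier of a further step in hand: take off 3.1 kcal/mol, keep 3.0 kcal/mol as margin; at least four of five counted steps lay inside. Here: 71.7 kcal/mol with the median correction, 72.7 kcal/mol by the calculation: 1.0 kcal/mol apart, inside the margin.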